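The forecaster thought at once of how the two structures on the page would join. As drawn, they join in this way: `c1ccc([N+:2](=[CH2:5])[O-:7])cc1.C[C:3]#[C:1]C>>C[C:3]1=[C:1](C)[O:7][N:2](c2ccccc2)[CH2:5]1`. As drawn, from left to right, this step is a 1,3-dipolar cycloaddition of a nitrone to an alkyne. Partner A is `[CH2:5]=[N+:2]([O-:7])c1ccccc1`, which bears N2, C5 and O7, and partner B is `C[C:3]#[C:1]C`, which bears C1 and C3. In partner A, N2 bears a phenyl group and the positive formal charge, O7 bears the negative formal charge, and C5 is a methylene end. In partner B, C1 and C3 are joined by a triple bond and each bears a methyl group. Two bonds form, C5-C3 and O7-C1, and a ring of five atoms closes, made up of N2, C5, C3, C1 and O7. C5-N2 drops to a single bond, and C3-C1 is drawn as a double bond in the product.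

The forecaster judged partner B to be an unactivated alkyne with two alkyl groups, and it expected the barrier to lie on the higher side for additions of this kind. The forecaster reasoned that the two methyl groups offered no polarising acceptor, so the electronic match should be modest. It also expected some resistance from those methyl groups as the partners approached, and it thought the linear alkyne would have to bend. For the two new bonds the forecaster expected C5-C3 to run slightly ahead of O7-C1. The forecaster reasoned that the nucleophilic oxygen would interact more weakly with an electron-rich alkyne carbon. The forecaster pictured both bonds still long and the alkyne only partly bent, and it judged that the transition state would sit centrally, neither very early nor late.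

Now to the calculation, and to the energy of the climb. Here the level is ωB97M-V/def2-TZVP//B3LYP-D3(BJ)/def2-SVP in the gas phase, energies are told in electronic energy and a barrier is measured from the complex of the two partners, save where something else is named. The climb can be split into what it costs to bend each partner into its shape at the saddle point and what the two then recover from each other. For this split, the 9.6 kcal/mol of electronic energy to distort partner A, the 10.1 kcal/mol of electronic energy to distort partner B and the electronic interaction energy of -12.3 kcal/mol between them add up to the barrier of 7.4 kcal/mol in electronic energy above the separated molecules at B3LYP-D3(BJ)/def2-SVP in the gas phase. As for the two partners, the electronic distortion energy of partner A at B3LYP-D3(BJ)/def2-SVP in the gas phase, 9.6 kcal/mol, and that of partner B, 10.1 kcal/mol, are about the same. The climb of the step itself comes out as a barrier of 18.7 kcal/mol in electronic energy above the complex of the two partners at ωB97M-V/def2-TZVP//B3LYP-D3(BJ)/def2-SVP in the gas phase. The blind forecast of 20.0 kcal/mol for the barrier in electronic energy above the complex of the two partners at ωB97M-V/def2-TZVP//B3LYP-D3(BJ)/def2-SVP in the gas phase turned out 1.3 kcal/mol too high, which counts as a hit. Beyond the saddle point the path ends in the product ring, and the calculation reports a reaction energy that comes to -46.4 kcal/mol in electronic energy between the minima at the two ends of the path at ωB97M-V/def2-TZVP//B3LYP-D3(BJ)/def2-SVP in the gas phase.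

The orbitals of the two partners can be paired in two ways. Here the gap from the HOMO of partner B to the LUMO of partner A at B3LYP-D3(BJ)/def2-SVP, 5.2 eV, is smaller than the gap from the HOMO of partner A to the LUMO of partner B at B3LYP-D3(BJ)/def2-SVP, 7.7 eV.

The geometry of the saddle point comes next. Along the path the bonds change in one stage. The carbon-carbon contact is the one to take up now, and the optimised structure has C5-C3 at 2.18 Å at the transition state. The forecast of 2.20 Å for C5-C3 turned out 0.02 Å too long, which counts as a hit. The same bond then reaches C5-C3 at 1.51 Å at the product end of the path. At the other side of the ring, the calculation places O7-C1 at 2.23 Å at the transition state. The forecast of 2.26 Å for O7-C1 turned out 0.03 Å too long, which counts as a hit. The closed ring then has O7-C1 at 1.37 Å at the product end of the path.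

How far each bond has changed is a further question. By bond order is meant the Wiberg bond order in the IAO basis, at B3LYP-D3(BJ)/def2-SVP. For the forming bonds, the bond order of O7-C1 at the transition state, 0.25, is smaller than that of C5-C3, 0.33. Other bonds of the ring stand at a bond order of 1.37 for C5-N2 at the transition state, a bond order of 2.44 for C3-C1 and a bond order of 1.22 for N2-O7. In terms of progress, C5-C3 has made 33% of its change in bond order, and O7-C1 has made 24% of its change in bond order. On average the two forming bonds stand at 29% of their change in bond order. The blind forecast that the transition state would be central does not hold: the transition state is early.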